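Notes to self on `C[N:7](C)[CH2:4][N:8](C)[CH2:2]C>>C[N:8]=[CH2:4].C[N:7](C)[CH2:2]C`. Read the drawing before anything else. C4 is a methylene group bonded to two amine nitrogens. N7 carries two methyl groups. N8 carries one methyl group and the ethyl group, whose methylene carbon is C2. On the product side there is an imine, `[CH2:4]=[N:8]C`, and a tertiary amine, `C[CH2:2][N:7](C)C`. Comparing the two sides gives the bond list: C2-N7 forms, C2-N8 breaks, C4-N7 breaks, and C4-N8 rises to a double bond. The ethyl group sits on N8 in the reactant and on N7 in the product. The four reacting atoms N7, C4, N8 and C2 make a ring of four atoms at the transition state.

What would one guess from the structures alone? The forecaster reasoned that a four-centre alkyl shift has a poor orbital match and an awkward ring geometry, so the barrier should be large. The forecaster thought that the lone pair on N8 weakens the neighbouring C4-N7 bond, so this bond should stretch readily. It reasoned that a saturated primary carbon resists bonding to two nitrogens at once, so C2-N8 should be only moderately stretched. C4-N7 was therefore expected to be the more advanced of the two breaking bonds at the saddle point.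

The energies are electronic energies at B3LYP-D3/TZVP in the gas phase, each side as the set optimised it, each molecule on its own: the energies and the saddle point come from the RGD1 data set, which assigned the saddle point to this reaction with a trained classifier and reports no path followed from it at a DFT level. Ours are the bond orders (Wiberg, IAO basis) and the IAO charges, at B3LYP-D3(BJ)/def2-SVP on the set's geometries.

Geometry of the four-atom ring comes next: the optimised saddle point has 2.10 Å for C2-N7 and 2.32 Å for C2-N8 and 1.52 Å for C4-N7 at the transition state. For the bond from the ethyl carbon to its old nitrogen, the forecast of 2.05 Å for C2-N8 is 0.27 Å shorter than the calculated value. The methylene bridge is the other case: the forecast of 2.25 Å for C4-N7 is 0.73 Å longer than the calculated value. The bond orders speak to the same pair of breaking bonds, and here the bond order of C4-N7 at the transition state, 0.87, is larger than that of C2-N8, 0.40. As shares of the whole change, C2-N8 has made 60% of its change in bond order at the transition state, and C4-N7 has made 12% of its change in bond order. The blind forecast that C4-N7 would be further along than C2-N8 at the transition state does not hold: at the transition state, C4-N7 is less advanced than C2-N8. For the new bond, C2-N7 has made 42% of its change in bond order at the transition state. The imine bond shows up as C4-N8 with a bond order of 1.15. Over the set, on average the three forming and breaking bonds stand at 38% of their change in bond order, and the transition state is early.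

Now the energies. How high is the climb? The calculation finds an 83.1 kcal/mol barrier above the reactant. Against that number, the blind forecast of 52.0 kcal/mol for the barrier lies 31.1 kcal/mol under the calculated value. The two sides compare through a 14.9 kcal/mol reaction energy. The way back has a reverse barrier of 68.2 kcal/mol above the separate products.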